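How high is the barrier for the step below, and how far along the path does its transition state stand?

Let us begin with what the forecaster could see, and what it could not. It saw the drawn structures and the list of bonds that change, and it saw no number from the calculation. The step as drawn is `C[N:4]1[C:8](=[O:2])[C:5](=O)[C:9](Cl)=[C:3]1c1ccncc1>>C/[N:4]=[C:3](\c1ccncc1)[C:9](Cl)=[C:5]=O.[C-:8]#[O+:2]`. As drawn, from left to right, this step is a loss of carbon monoxide from a pyrrole-2,3-dione to an imidoylketene.

Start with the left side. N4, C8, C5, C9 and C3 make a five-membered ring. N4 bears a methyl group, C8 bears O2 as a carbonyl oxygen, C5 bears a second carbonyl oxygen, C9 bears the chlorine, and C3 bears the pyridyl ring. Two bonds break, N4-C8 and C8-C5, and both of them are bonds to C8. C8 leaves with O2 as carbon monoxide, and the ring is open. In the chain that remains, N4-C3 rises to a double bond, C5-C9 rises to a double bond and C9-C3 drops to a single bond; in the carbon monoxide, C8-O2 rises to a triple bond.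

To the forecaster the two breaking bonds were unequal. The forecaster reasoned that a bond between two carbonyl carbons would be weak, and it expected C8-C5 to be quite extended at the transition state. The forecaster argued that donation from the nitrogen lone pair would strengthen N4-C8, and it expected that bond to be stretched less. The forecaster judged that the strong bond of the departing carbon monoxide and the conjugation of the product would push the step along, and it expected a barrier within thermal reach. The forecaster reasoned that the carbon monoxide would form late while one bond would already be far stretched; it concluded that the transition state should be central.

Now the calculation. What follows is electronic energy at ωB97M-V/def2-TZVP on geometries from B3LYP-D3(BJ)/def2-SVP in the gas phase wherever nothing else is named, with each barrier counted from the minimum at the reactant end of the path. The climb comes out as a barrier of 46.9 kcal/mol in electronic energy above the minimum at the reactant end of the path at ωB97M-V/def2-TZVP//B3LYP-D3(BJ)/def2-SVP in the gas phase. The blind forecast of 32.0 kcal/mol for the barrier in electronic energy above the minimum at the reactant end of the path at ωB97M-V/def2-TZVP//B3LYP-D3(BJ)/def2-SVP in the gas phase lies 14.9 kcal/mol under the calculated value. Next comes a reaction energy in electronic energy between the minima at the two ends of the path at ωB97M-V/def2-TZVP//B3LYP-D3(BJ)/def2-SVP in the gas phase that comes to 33.3 kcal/mol.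

Now the geometry of the two breaking bonds. Start with the bond to nitrogen. The calculation has an N4-C8 distance of 1.39 Å at the reactant end of the path and an N4-C8 distance of 2.17 Å at the transition state. The forecast of 1.75 Å for N4-C8 is 0.42 Å shorter than the calculated value. The bond between the two carbonyl carbons comes next. The optimised structures carry a C8-C5 distance of 1.56 Å at the reactant end of the path and a C8-C5 distance of 2.30 Å at the transition state. The forecast of 2.10 Å for C8-C5 is 0.20 Å shorter than the calculated value.

Lengths are one measure, and bonding is another. By bond order is meant the Wiberg bond order in the IAO basis, by charge the IAO charge, at B3LYP-D3(BJ)/def2-SVP. The saddle point has N4-C8 with a bond order of 0.26 at the transition state and C8-C5 with a bond order of 0.21. Around them stand N4-C3 with a bond order of 1.71, C8-O2 with a bond order of 2.36 and C5-C9 with a bond order of 1.48. Also in the ring is C9-C3 with a bond order of 1.12.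

Now the charges on the two carbons that lose their shared bond. The path carries C8 with a charge of 0.38 e at the reactant end of the path and C8 with a charge of 0.18 e at the transition state. On the neighbouring carbon it carries C5 with a charge of 0.30 e at the reactant end of the path and C5 with a charge of 0.43 e at the transition state.

Along the path the bonds change in one stage. N4-C8 has covered 78% of the way to its product bond order at the transition state, and C8-C5 has covered 75% of the way to its product bond order. The two breaking bonds have made 77% of their change in bond order on average. On the position of the saddle point along the path, the blind forecast that the transition state would be central does not hold: the transition state is late.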